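Trust nothing yet but the drawing: `CC(C)O/[CH:2]=[CH:8]/[CH2:9][B:5](Cl)Cl>>CC(C)O[C@@H:2]([CH:8]=[CH2:9])[B:5](Cl)Cl`. On the left, C2 carries the isopropoxy group and is double-bonded to C8. C8 is joined to C9, and C9 bears B5 with its two chlorines. On the right, B5 sits on C2, next to the isopropoxy group, while C8 and C9 make up a terminal vinyl group. The step drawn here, read from left to right, is a 1,3-borotropic shift of an allylboron compound. Comparing the two sides, B5-C2 forms and B5-C9 breaks, C8-C2 drops to a single bond, and C9-C8 rises to a double bond.

From these structures one would expect a bridged arrangement, with the empty orbital on boron reaching both ends of the allyl fragment. The forecaster reasoned that the chlorines would dampen the appetite of boron and, mistakenly, that the oxygen would make C2 a good partner for it (in an enol ether the oxygen makes the far carbon, here C8, the nucleophilic one). The forecaster judged both effects moderate and inferred the height of the barrier from them. The forecaster reasoned that oxygen joined to the double bond should make the left side the more stable one. An uphill shift should then have a late transition state. The forecaster reasoned that one bridged geometry would couple the two bond changes, that neither would precede the other, and that the path would run in a single stage.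

All of that still has to face the calculation. Here the level is B3LYP-D3(BJ)/def2-SVP in the gas phase, energies are told in electronic energy and a barrier is measured from the minimum at the reactant end of the path, save where something else is named. The bond orders are of Wiberg's kind, in the IAO basis.

Where does the transition state lie? 65% of the stretch of the path in which the bonds change lies before the transition state. And what do B5-C2 and B5-C9 measure there? 65% of the way along the stretch of the path in which the bonds change, the electronic energy at B3LYP-D3(BJ)/def2-SVP in the gas phase lies 27.0 kcal/mol above the minimum at the reactant end of the path; B5-C2 measures 1.72 Å (bond order 0.68), B5-C9 measures 1.95 Å (0.50). Which of the two stands further along at that point? B5-C2 is further along than B5-C9 at the transition state. As to the position of the saddle point, the blind forecast that the transition state would be late holds: at the transition state the two forming and breaking bonds stand, on average, at 61% of their change in bond order; under 40% counts as early and over 60% as late, so it is late; the per cent of the stretch measures something else, the place on the way.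

Does B5-C2 keep pace with B5-C9 over the stretch? B5-C2 reaches half of its change at 54% of the stretch of the path in which the bonds change, and B5-C9 reaches half of its change at 64% of that stretch. The blind forecast that the two bonds would change together along the path has the numbers leaning against it: they put B5-C2 ahead, though not by enough on every measure for a firm call. On the shape of the path, the forecast that the path would run in one stage holds: along the path the bonds change in one stage.

How high is the climb? The calculation gives a barrier of 24.3 kcal/mol above the minimum at the reactant end of the path, in electronic energy at ωB97M-V/def2-TZVP//B3LYP-D3(BJ)/def2-SVP in the gas phase. On the path itself the climb comes out as a barrier of 27.0 kcal/mol above the minimum at the reactant end of the path, in electronic energy at B3LYP-D3(BJ)/def2-SVP in the gas phase. The blind forecast of 18.0 kcal/mol for the barrier in electronic energy above the minimum at the reactant end of the path at B3LYP-D3(BJ)/def2-SVP in the gas phase turned out 9.0 kcal/mol too low.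

And what remains of B5-C9 further on? 98% of the way along the stretch of the path in which the bonds change, the electronic energy at B3LYP-D3(BJ)/def2-SVP in the gas phase lies 16.6 kcal/mol above the minimum at the reactant end of the path; B5-C2 measures 1.58 Å (bond order 0.92), B5-C9 measures 2.57 Å (0.12). The point at 98% of that stretch is not the path's end: its energy stands 8.0 kcal/mol above the minimum at the product end of the path. The step carries a reaction energy of 8.6 kcal/mol between the minima at the two ends of the path, in electronic energy at B3LYP-D3(BJ)/def2-SVP in the gas phase.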